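Which bonds are still standing at the top of the pass in this one step? The step as drawn is `Fc1cccc(C[N+:7]([B-:2](F)(F)[CH2:5][CH:1]=[CH2:6])=[CH2:8])c1>>Fc1cccc(C[N:7]([B:2](F)F)[CH2:8][CH2:6][CH:1]=[CH2:5])c1`. The step drawn here, read from left to right, is a transfer of the allyl group from boron to the imine carbon within the adduct of an allylborane with an imine, over a ring of six, giving an aminoborane.

Begin with what the drawing demands. In the reactant, B2 holds two fluorines, N7 and the methylene carbon C5. C5 starts a chain of three carbons, C5, C1 and C6, with a double bond between C1 and C6. N7 carries a fluorobenzyl group and a double bond to the methylene carbon C8, and the drawing places a positive charge on N7 and a negative charge on B2. The product drawing shows neither charge. C6-C8 forms and C5-B2 breaks. C1-C5 rises to a double bond, C6-C1 drops to a single bond, and N7-C8 drops to a single bond. B2 and N7 are joined on both sides of the drawing.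

What has to be known next? Does C5-B2 go while C6-C8 is still absent, or do the two move in one sweep? Where between reactant and product does the saddle point lie?

In the calculation, the reacting atoms at the saddle point form a ring of six atoms, a boat, with 2.12 Å for C6-C8 and 1.89 Å for C5-B2 at the transition state. For scale, the reactant has C5-B2 at 1.63 Å at the reactant end of the path, and the product has C6-C8 at 1.54 Å at the product end of the path.

Lengths need a second measure beside them. Charges are IAO charges and bond orders are Wiberg bond orders in the IAO basis, at B3LYP-D3(BJ)/def2-SVP. How far has each bond come? The optimised structure has a bond order of 0.44 for C6-C8 at the transition state and a bond order of 0.54 for C5-B2. C6-C8 stands at 44% of its change in bond order, and C5-B2 stands at 37% of its change in bond order.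

What of the other bonds in the ring? The allyl carbons show a bond order of 1.35 for C1-C5 and a bond order of 1.45 for C6-C1. Around nitrogen stand a bond order of 1.40 for N7-C8 and a bond order of 0.89 for B2-N7.

Where does this place the structure on the way across? The two forming and breaking bonds have made 41% of their change in bond order on average, and the transition state is central. And the sequence of events? Along the path the bonds change in one stage, and along the path C6-C8 and C5-B2 change together. The step has a synchronicity of 0.92 at the transition state.

Only now can the pass be given a height. Energies are given in free energy (harmonic, 1 M) at M06-2X/def2-TZVP//B3LYP-D3(BJ)/def2-SVP in the gas phase and a barrier is counted from the minimum at the reactant end of the path, unless something else is named. How firmly does that height stand across methods? With the saddle point and the minima on both sides kept as optimised at B3LYP-D3(BJ)/def2-SVP, the barrier in free energy (harmonic, 1 M) above the minimum at the reactant end of the path in the gas phase comes to 12.9 kcal/mol at B3LYP-D3(BJ)/def2-SVP, 12.3 kcal/mol at PBE0-D3(BJ)/def2-TZVP, 17.4 kcal/mol at ωB97M-V/def2-TZVP, 15.4 kcal/mol at ωB97X-D/def2-SVP and 16.2 kcal/mol at M06-2X/def2-TZVP.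

Does a surrounding medium change the height? Going from the gas phase to the SMD (solvation model based on density) continuum model of acetonitrile at B3LYP-D3(BJ)/def2-SVP, in electronic energy, raises the barrier, counted from the reactant at its lowest located minimum, by 2.6 kcal/mol.

Where does the step end? The calculation closes it with a -24.1 kcal/mol reaction energy at M06-2X/def2-TZVP//B3LYP-D3(BJ)/def2-SVP in the gas phase, in free energy (harmonic, 1 M), between the minima at the two ends of the path.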